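What could the forecaster see, and what stayed hidden? Every number of the calculation stayed hidden. The structures and the bonds that change lay open: `C/[N+:10]([CH2-:2])=[CH:9]/[C:3](C)=[O:7].C[C:8]#[C:6]c1ncco1>>C[N:10]1[CH2:2][C:6](c2ncco2)=[C:8](C)[C@H:9]1[C:3](C)=[O:7]`. The step drawn here, read from left to right, is a 1,3-dipolar cycloaddition of an azomethine ylide to an alkyne. Partner A is `[CH2-:2]/[N+:10](C)=[CH:9]\[C:3](C)=[O:7]`, which bears C2, C3, O7, C9 and N10, and partner B is `C[C:8]#[C:6]c1ncco1`, which bears C6 and C8.

Two bonds form, C9-C8 and C2-C6. The product is drawn with a five-membered ring. C2 is a bare methylene end, and C9 bears the carbonyl group. On the other partner, C6 bears the oxazole ring and C8 a methyl group.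

Three things have to be known about this step: how long the new bonds are at the transition state, how high the barrier is, and where the transition state lies along the path. Take the lengths. The forecaster reasoned, probably mistakenly, that C2 would be the nucleophilic end of partner A, which in such an ylide is usually the enolate-like carbon, here C9. It thought that the carbonyl group would tame C9. It reasoned that the oxazole ring would withdraw electrons and could take up negative charge at C6, and so mistook C6 for the electrophilic end of the alkyne, which with such an acceptor is the far carbon, C8. On the forecaster's premises, the pairing of C2 with C6 should give the short contact, and C9-C8 should be the longer of the two.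

Next, the height. The forecaster judged that an alkyne would be a poorer partner than a comparable alkene. It thought that the oxazole ring would offer only mild activation and that partner A would be a stabilised dipole. The forecaster concluded that these points should fix the height of the barrier. On position, the forecaster reasoned that a strongly exothermic step with long forming bonds should reach its transition state early.

Now the calculation, and a prior question: is there a single saddle point to ask about? The path has a single stage, and its saddle point carries a single imaginary frequency of 275i cm-1.

What are the two distances there? The optimised structure has C2-C6 measuring 2.30 Å at the transition state. The forecast of 2.22 Å for C2-C6 was 0.08 Å too short, which counts as a hit. The second contact appears as C9-C8 measuring 2.56 Å. The forecast of 2.48 Å for C9-C8 was 0.08 Å too short, which counts as a hit. Where do the two bonds finish? The path ends with C2-C6 measuring 1.52 Å at the product end of the path and C9-C8 measuring 1.52 Å.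

Energies need a convention before they can be read at all. Unless something else is named, barriers are counted from the complex of the two partners and given in electronic energy, in the gas phase, at ωB97X-D/def2-TZVP//B3LYP-D3(BJ)/def2-SVP. How far apart do the two ends of the path lie? The calculation sets that difference at a reaction energy of -57.6 kcal/mol between the minima at the two ends of the path, in electronic energy at ωB97X-D/def2-TZVP//B3LYP-D3(BJ)/def2-SVP in the gas phase. And how high is the climb between them? It comes out as a barrier of 15.5 kcal/mol above the complex of the two partners, in electronic energy at ωB97X-D/def2-TZVP//B3LYP-D3(BJ)/def2-SVP in the gas phase. The blind forecast of 13.5 kcal/mol for the barrier in electronic energy above the complex of the two partners at ωB97X-D/def2-TZVP//B3LYP-D3(BJ)/def2-SVP in the gas phase was 2.0 kcal/mol too low, which counts as a hit.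

Which pair of frontier orbitals stands closer across the two partners? The gap from the HOMO of partner A to the LUMO of partner B at B3LYP-D3(BJ)/def2-SVP, 4.2 eV, is smaller than the gap from the HOMO of partner B to the LUMO of partner A at B3LYP-D3(BJ)/def2-SVP, 5.2 eV.

The last question needs a measure of how far each bond has changed, and a distance alone cannot supply it. The bond orders are of Wiberg's kind, in the IAO basis and the charges are IAO charges, at B3LYP-D3(BJ)/def2-SVP. At the saddle point the two new contacts appear as C2-C6 with a bond order of 0.25 at the transition state and C9-C8 with a bond order of 0.19. The triple bond of partner B stands at C8-C6 with a bond order of 2.42. Partner A shows C9-C3 with a bond order of 1.17, C2-N10 with a bond order of 1.41 and C3-O7 with a bond order of 1.68. How far have the two new contacts come? C2-C6 has covered 25% of the way to its product bond order, and C9-C8 has covered 19% of the way to its product bond order. The two forming bonds have made 22% of their change in bond order on average. The same structure has a synchronicity of 0.86 at the transition state. As for the motion across the saddle point, of the stretching of the two forming bonds in the imaginary mode, C2-C6 makes up 65%. On the place of this structure along the path, the blind forecast that the transition state would be early holds: the transition state is early.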